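Two structures, one drawn reaction: `N[C:7](N)=[N:4]O.C/[CH:9]=[CH:5]\N>>C[C@@H:9]1[N:4](O)[C:7](N)(N)[C@@H:5]1N`. The forecaster thought at once of a thermal cycloaddition. Partner A is `C/[CH:9]=[CH:5]\N`, which bears C5 and C9, and partner B is `N[C:7](N)=[N:4]O`, which bears N4 and C7.

I read the drawing before anything else. The double bond of partner A joins C5 and C9. The double bond of partner B joins C7 and N4. C5 carries an amino group and C9 a methyl group. C7 carries two amino groups and N4 a hydroxyl group. Two bonds form: C5-C7 and C9-N4. In the product C5, C7, N4 and C9 make a four-membered ring. Both drawn double bonds end as single bonds in that ring.

The forecaster reasoned that a union of two two-atom components would be electronically disfavoured. It reasoned that the amino group on C5 would push density to C9, which would make C9 the nucleophilic end. It reasoned that two amino groups would make C7 a poor electrophile. The forecaster argued, mistakenly, that the hydroxyl group would make N4 the electrophilic atom; the electrophilic end of partner B's double bond is still the carbon, C7. On the forecaster's premise, C9 meeting N4 should then be the sensible first contact. The forecaster expected C9-N4 to be fairly short at the transition state, approaching a partial bond. It expected C5-C7 to stay clearly longer, as the reluctant partner. The forbidden character and the poor electrophile at C7 should both add to the barrier. The forecaster expected the transition state to sit centrally on the path.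

Now I open the calculation. The saddle point has a single imaginary frequency of 537i cm-1. The path runs in one stage.

Two distances come next, and I want them before any energy. The optimised structure has a C5-C7 distance of 1.95 Å at the transition state. The forecast of 2.30 Å for C5-C7 came out 0.35 Å too long. For the other forming bond I find a C9-N4 distance of 2.25 Å. The forecast of 1.95 Å for C9-N4 came out 0.30 Å too short. At the product end I note a C5-C7 distance of 1.58 Å at the product end of the path and a C9-N4 distance of 1.47 Å. What does the imaginary mode do with these two bonds? C5-C7 makes up 91% of the stretching of the two forming bonds in the imaginary mode, and C9-N4 makes up 9% of the stretching of the two forming bonds in the imaginary mode.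

What about the frontier orbitals? On one side stand the HOMO of partner A at -5.3 eV at B3LYP-D3(BJ)/def2-SVP and the LUMO of partner A at 1.3 eV at B3LYP-D3(BJ)/def2-SVP. On the other stand the HOMO of partner B at -5.4 eV at B3LYP-D3(BJ)/def2-SVP and the LUMO of partner B at 1.4 eV at B3LYP-D3(BJ)/def2-SVP. The gap from the HOMO of partner A to the LUMO of partner B at B3LYP-D3(BJ)/def2-SVP, 6.7 eV, and the gap from the HOMO of partner B to the LUMO of partner A at B3LYP-D3(BJ)/def2-SVP, 6.7 eV, are about the same.

How high is the pass? Barriers are counted from the separated molecules; unless something else is named they are given in electronic energy, in the gas phase, at ωB97M-V/def2-TZVP//B3LYP-D3(BJ)/def2-SVP. The calculation gives a barrier of 64.7 kcal/mol in electronic energy above the separated molecules at ωB97M-V/def2-TZVP//B3LYP-D3(BJ)/def2-SVP in the gas phase. The blind forecast of 48.0 kcal/mol for the barrier in electronic energy above the separated molecules at ωB97M-V/def2-TZVP//B3LYP-D3(BJ)/def2-SVP in the gas phase came out 16.7 kcal/mol too low.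

I still have to look at the electrons. The charges are IAO charges and the bond orders are of Wiberg's kind, in the IAO basis, at B3LYP-D3(BJ)/def2-SVP. On C9 I see a charge of -0.24 e on C9 at the reactant end of the path, and then a charge of -0.06 e on C9 at the transition state. On N4 I see a charge of -0.27 e on N4 at the reactant end of the path, and then a charge of -0.33 e on N4 at the transition state. Partner A has given up 0.15 e of charge at the transition state, and partner B has taken up 0.15 e of charge at the transition state.

Now the bonds themselves. The two new ones show a bond order of 0.46 for C5-C7 at the transition state and a bond order of 0.37 for C9-N4. The remaining two show a bond order of 1.30 for C5-C9 and a bond order of 1.20 for C7-N4. How far along are the new ones? C5-C7 stands at 52% of its change in bond order, and C9-N4 stands at 38% of its change in bond order. One question remains: where on the path does the saddle point stand? On average the two forming bonds stand at 45% of their change in bond order. The blind forecast that the transition state would be central holds: the saddle point is central.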